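`C[C:1]1=[CH:9][C@@H:5]([Si:6](C)(C)C)[CH:4]=[CH:2]1`

Start with what hangs on the ring. A methyl group stands on C1 and a trimethylsilyl group on C5, with silicon labelled Si6 and three methyl groups on it. C5 also carries one hydrogen, and C2, C4 and C9 carry one hydrogen each, while C1 has none.

The reaction as drawn: `C[C:1]1=[CH:9][C@@H:5]([Si:6](C)(C)C)[CH:4]=[CH:2]1>>C[C:1]1=[CH:2][C@H:4]([Si:6](C)(C)C)[CH:5]=[CH:9]1`.

Walking round the reactant: C1-C9 is a double bond, C9 is joined to C5, C5 is joined to C4, C4-C2 is a double bond, and C2 is joined to C1. That makes a five-membered carbon ring with two double bonds, a cyclopentadiene, and C5 is its one saturated ring carbon. The neighbours of C5 in the ring are C9 and C4, both doubly bonded carbons.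

Now the product. Silicon stands on C4, so Si6-C5 breaks and Si6-C4 forms, and the group has passed to the adjacent ring carbon. The ring keeps all its atoms. The double bonds relocate to match: C5-C9 rises to a double bond, C2-C1 rises to a double bond, C4-C2 drops to a single bond and C1-C9 drops to a single bond. The methyl group on C1 stays where it is.

Read the product from the methyl end: C1 is doubly bonded to C2, and C2 is joined to the carbon bearing silicon. The connectivity is that of the reactant, and the two plain strings differ in nothing but the stereo mark at the silicon-bearing carbon. Reactant and product are mirror images, so this one step turns one enantiomer into the other.

What remains to ask is how high the saddle point between these two structures stands.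

Energies are electronic, at B3LYP-D3(BJ)/def2-SVP; the barrier is counted from the minimum at the reactant end of the path; each number in a solvent rests on single points at the gas-phase geometries and is set against the gas phase; 0.5 kcal/mol or less counts as about the same.

In the calculation, passing silicon from C5 to C4 comes with a barrier of 15.7 kcal/mol in the gas phase.

For acetonitrile, the conductor-like model lowers the barrier by 0.3 kcal/mol; SMD lowers it by 0.4 kcal/mol: both count as about the same as in the gas phase.

For toluene, the conductor-like model lowers the barrier by 0.1 kcal/mol; SMD lowers it by 0.1 kcal/mol: both count as about the same as in the gas phase.

In the conductor-like model the barrier comes out about the same in acetonitrile and in toluene: 0.2 kcal/mol apart.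

Charges are IAO charges.

The labelled atoms are the ring carbons C1, C2, C4, C5 and C9 and the silicon Si6: Si6-C5 breaks, Si6-C4 forms, C5-C9 and C2-C1 rise to double bonds, and C4-C2 and C1-C9 drop to single bonds.

The labelled atoms bear about as much charge, whatever its sign, at the transition state as at the reactant end of the path.

In every 100 steps computed alike whose labelled atoms bear about as much charge, signs aside, at the transition state, acetonitrile in the conductor-like model lowers the barrier in 51, raises it in 16 and leaves it about the same in 33: this step belongs to the 33 with about the same barrier; in SMD acetonitrile leaves this step's barrier about the same.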